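Look at the two molecules before you think about any energy. In `C[C:5]#[N+:1][O-:9]` the carbon C5 carries a methyl group and is joined to N1, which bears the formal positive charge, while O9 bears the negative one. In `CC(=O)O[CH:8]=[C:2](C)C` the alkene carbon C8 carries one hydrogen and the oxygen of the acetoxy group, and its neighbour C2 carries two methyl groups. What has to happen to reach `CC(=O)O[C@@H:8]1[O:9][N:1]=[C:5](C)[C:2]1(C)C`? C5-C2 forms and O9-C8 forms. The product is a ring of five atoms, and C2 ends up with four carbon neighbours.

How would you estimate the height of the climb from the drawing alone? The forecaster reasoned that the two methyl groups on C2 should get in the way of the new carbon-carbon bond and should push the barrier above that of a simpler alkene. It thought that the acetoxy oxygen would make the alkene easier to ionise, and that this would give back a part of the cost. For the reaction energy, the forecaster argued that trading pi bonds for two sigma bonds in a five-membered ring should release a great deal of energy. It expected the quaternary carbon beside the acetoxy-bearing carbon to take something away from that release.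

Now you need a convention: barriers are counted from the separated molecules; unless something else is named they are given in electronic energy, in the gas phase, at ωB97M-V/def2-TZVP//B3LYP-D3(BJ)/def2-SVP. With that fixed, the saddle point, whose reacting atoms form a ring of five atoms, has a barrier in electronic energy above the separated molecules at ωB97M-V/def2-TZVP//B3LYP-D3(BJ)/def2-SVP in the gas phase that comes to 17.1 kcal/mol. On the height of the climb, the blind forecast of 14.5 kcal/mol for the barrier in electronic energy above the separated molecules at ωB97M-V/def2-TZVP//B3LYP-D3(BJ)/def2-SVP in the gas phase came out 2.6 kcal/mol too low. Across the whole step the calculation finds a -52.6 kcal/mol reaction energy in electronic energy between the separate, relaxed molecules of the two sides at ωB97M-V/def2-TZVP//B3LYP-D3(BJ)/def2-SVP in the gas phase. The blind forecast of -42.0 kcal/mol for the reaction energy in electronic energy between the separate, relaxed molecules of the two sides at ωB97M-V/def2-TZVP//B3LYP-D3(BJ)/def2-SVP in the gas phase came out 10.6 kcal/mol too high.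

Is that barrier the only number you can quote for this saddle point? Keep the structures and change the level: on the geometries optimised at B3LYP-D3(BJ)/def2-SVP, the saddle point's and those of the minima on both sides, the barrier in electronic energy above the separated molecules in the gas phase comes to 12.6 kcal/mol at B3LYP-D3(BJ)/def2-SVP, 11.5 kcal/mol at B3LYP-D3(BJ)/6-31G(d), 16.5 kcal/mol at M06-2X/6-31G(d), 13.3 kcal/mol at PBE0-D3(BJ)/def2-SVP and 17.1 kcal/mol at ωB97M-V/def2-TZVP. Take the shifts one at a time. For the smaller basis, in electronic energy in the gas phase, the change from B3LYP-D3(BJ)/def2-SVP to B3LYP-D3(BJ)/6-31G(d)//B3LYP-D3(BJ)/def2-SVP lowers the barrier, counted from the separated molecules, by 1.2 kcal/mol. With another functional, in electronic energy in the gas phase, the change from B3LYP-D3(BJ)/def2-SVP to M06-2X/6-31G(d)//B3LYP-D3(BJ)/def2-SVP raises the barrier, counted from the separated molecules, by 3.9 kcal/mol. For the third, in electronic energy in the gas phase, the change from B3LYP-D3(BJ)/def2-SVP to PBE0-D3(BJ)/def2-SVP//B3LYP-D3(BJ)/def2-SVP moves the barrier, counted from the separated molecules, by 0.7 kcal/mol, which counts as about the same.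

And what does a surrounding medium do? Start with acetonitrile, where going from the gas phase to a conductor-like polarizable continuum model of acetonitrile at B3LYP-D3(BJ)/def2-SVP, in electronic energy, raises the barrier, counted from the separated molecules, by 1.2 kcal/mol. Its second model says that going from the gas phase to the SMD (solvation model based on density) continuum model of acetonitrile at B3LYP-D3(BJ)/def2-SVP, in electronic energy, raises the barrier, counted from the separated molecules, by 1.2 kcal/mol. Then toluene: going from the gas phase to a conductor-like polarizable continuum model of toluene at B3LYP-D3(BJ)/def2-SVP, in electronic energy, moves the barrier, counted from the separated molecules, by 0.7 kcal/mol, which counts as about the same. Finally, going from the gas phase to the SMD (solvation model based on density) continuum model of toluene at B3LYP-D3(BJ)/def2-SVP, in electronic energy, raises the barrier, counted from the separated molecules, by 1.6 kcal/mol.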